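`COc1cccc([C-:5]([CH:9]=[CH2:7])[N+:6]#[C:4]C)c1>>COc1cccc([C:5]2=[CH:9][CH2:7][C:4](C)=[N:6]2)c1`

`CO[C-:5]([CH:9]=[CH2:7])[N+:6]#[C:4]C>>CO[C:5]1=[CH:9][CH2:7][C:4](C)=[N:6]1`

Each of the two reactions drawn here, read from left to right, is a 1,5-electrocyclisation of a C-vinyl nitrile ylide.

The single change between the two structures is the group on C5: a 3-methoxyphenyl group, joined through a ring carbon, in the 3-methoxyphenyl member, and a methoxy group, joined through its oxygen, in the methoxy member. Each reactant is an open chain in which C4 carries a methyl group and a triple bond to N6, which bears the formal positive charge. N6 is bonded to C5, which bears the formal negative charge, and C5 also carries a vinyl group, with C9 joined to the terminal methylene carbon C7 by a double bond. In both reactions the C4-C7 bond forms and closes the ring, and no bond breaks as drawn. C5-C9 rises to a double bond, C9-C7 drops to a single bond, and the triple bond from N6 to C4 is drawn double in the product. The changed group sits on neither end of the new bond: C5 stands next to C9 and next to N6, each of which is bonded to one end of C4-C7. Each product is a neutral five-membered ring with one nitrogen atom and one methylene group, and it carries the methyl group and the changed group on the two ring carbons bonded to nitrogen.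

Two barriers that lie 1.0 kcal/mol or less apart count as too close to call; the two barriers have the same kind of zero: the reactant at its lowest located minimum; the barriers are given at B3LYP-D3(BJ)/def2-SVP, in the gas phase, all of them; no structure is optimised anew for the other kind of energy: geometries and harmonic frequencies are those of B3LYP-D3(BJ)/def2-SVP; 298.15 K and 1 atm, ideal gas, are the conditions of the free energies. For the 3-methoxyphenyl member the barrier in electronic energy is 11.7 kcal/mol, for the methoxy member it is 10.1 kcal/mol; the gap is 1.6 kcal/mol, and the lower barrier is the methoxy member's. The 3-methoxyphenyl member comes to a barrier of 12.7 kcal/mol in free energy, the methoxy member to one of 11.1 kcal/mol; the methoxy member's is the lower by 1.6 kcal/mol. The 3-methoxyphenyl member's barrier moves by +1.0 kcal/mol from electronic energy to free energy, the methoxy member's by +1.0 kcal/mol: taken as the methoxy member's barrier less the 3-methoxyphenyl member's, the gap is -1.6 kcal/mol before the change and after, the same to the tenth. For the 121 pairs counted in this class, which 108 reactions make up, barriers move by 0.8 kcal/mol in the median, gaps by 0.4 kcal/mol, each taken without its sign; in eight of ten pairs the gap moves by 1.1 kcal/mol at most; where the gap is called in electronic energy, in 58 pairs, the order holds in free energy in 43, turns in 1 and is too close to call in 14; this pair is one of those counted. As for a further pair of this class, the gap in free energy is estimated as the gap in electronic energy, plus or minus 1.1 kcal/mol in eight cases of ten; the barriers themselves move at least twice as far: 0.8 kcal/mol in the median against 0.4 kcal/mol; these numbers are on the change of the kind of energy alone, not on how true the harmonic treatment is. The gap of this pair moves by 0.0 kcal/mol, which lies within the 1.1 kcal/mol that covers eight cases of ten; the methoxy member has the lower barrier in electronic energy and in free energy alike: the order holds.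

How often such an estimate holds was counted on some computed cases of the class; for further cases it may hold less often.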